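Question: for the addition of `CCC#[N+][O-]` to `CC1=CCCC1=O`, describe which bonds change, where the transition state lies on the path, and in what order the two new bonds are made.

Start with the groups around the reacting atoms, using the labelled reaction `CC[C:4]#[N+:7][O-:3].C[C:2]1=[CH:6]CCC1=O>>CC[C:4]1=[N:7][O:3][C@@:2]2(C)C(=O)CC[C@@H:6]12`. In the three-atom unit of `CC[C:4]#[N+:7][O-:3]`, C4 carries an ethyl group and is drawn with a triple bond to N7. N7 bears the formal positive charge and O3, at the end of the unit, bears the formal negative charge. In `C[C:2]1=[CH:6]CCC1=O`, the double bond C6-C2 is part of a five-membered carbon ring. C2 carries a methyl group and sits next to the carbonyl carbon. C6 carries a hydrogen and is joined to a ring methylene group.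

The product `CC[C:4]1=[N:7][O:3][C@@:2]2(C)C(=O)CC[C@@H:6]12` tells which bonds must be made. C4-C6 forms and O3-C2 forms, so a new five-membered ring containing N7 and O3 is fused to the carbon ring. In the drawing, C4-N7 goes from a triple bond to a double bond, and C6-C2 drops to a single bond. The formal charges on N7 and O3 are gone in the product. C2 becomes a carbon with four different non-hydrogen neighbours: the methyl group, the carbonyl carbon, O3 and C6. At the transition state the reacting atoms form a ring of five atoms.

Three questions remain open. How high is the barrier? Where on the path does the transition state lie? Do C4-C6 and O3-C2 change together or one after the other?

Two conventions are needed to follow the path. For the energies, the level is B3LYP-D3(BJ)/def2-SVP in the gas phase and the energies are given in electronic energy, unless something else is named; a barrier is counted from the complex of the two partners. For the bonds, the bond orders are of Wiberg's kind, in the IAO basis and the charges are IAO charges.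

Begin at the reactant end and look at the two gaps that have to close, from C4 to C6 and from O3 to C2. In the calculation, 4% into the stretch of the path in which the bonds change, the electronic energy at B3LYP-D3(BJ)/def2-SVP in the gas phase stands at 8.8 kcal/mol above the complex of the two partners; C4-C6 is 2.47 Å long (bond order 0.08), O3-C2 is 2.64 Å long (0.04).

Next comes the top of the profile. The computed path has a barrier of 13.8 kcal/mol in electronic energy above the complex of the two partners at B3LYP-D3(BJ)/def2-SVP in the gas phase. On the same geometries, a second calculation gives a barrier of 17.6 kcal/mol in electronic energy above the complex of the two partners at ωB97M-V/def2-TZVP//B3LYP-D3(BJ)/def2-SVP in the gas phase. As for its place, the transition state lies at 30% of the stretch of the path in which the bonds change. There the two gaps can be inspected again: 30% into the stretch of the path in which the bonds change, the electronic energy at B3LYP-D3(BJ)/def2-SVP in the gas phase stands at 13.8 kcal/mol above the complex of the two partners; C4-C6 is 2.13 Å long (bond order 0.33), O3-C2 is 2.42 Å long (0.17).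

Is there any intermediate between the top and the product? According to the computed profile, the path runs in one stage.

Now go to the product end and look at the same two contacts, which are drawn there as ring bonds. Close to the end, 96% into the stretch of the path in which the bonds change, the electronic energy at B3LYP-D3(BJ)/def2-SVP in the gas phase stands at 24.7 kcal/mol below the complex of the two partners; C4-C6 is 1.54 Å long (bond order 0.96), O3-C2 is 1.66 Å long (0.78).

What remains is the sequence of the two new bonds, followed over the whole stretch. For the carbon-carbon contact, C4-C6 reaches half of its change at 40% of the stretch of the path in which the bonds change. For the oxygen-carbon contact, O3-C2 reaches half of its change at 60% of that stretch. The answer on the sequence is that along the path C4-C6 changes before O3-C2.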